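Start with what is drawn. The reactant is `[H]/N=C(/N=C\C)ON`, with labels `[H]/N=C(ON)/[N:4]=[CH:8]\C`. C8 carries a methyl group and the hydrogen H8, and it is doubly bonded to N4. On its other side N4 is attached to a carbon that bears an imine nitrogen with its own hydrogen and an aminooxy group. No second molecule is present.

Which bonds have to change? In the product `[H]/N=C(ON)/[NH+:4]=[C-:8]\C` the former H8 stands on N4, which now has a formal positive charge, and C8 has a formal negative charge. C8-H8 breaks and N4-H8 forms. The three reacting atoms, N4, C8 and H8, make up a ring of three atoms at the transition state.

What would one expect from this alone? The forecaster reasoned that the hydrogen would have to pass over the neighbouring bond while partly bonded to both atoms, since nothing is there to relay it. It reasoned that such a shift should be costly, and that the conjugated group on N4 might take a little off the cost. The forecaster judged the charge-separated product to be of high energy, and it expected a transition state close to that product, with the hydrogen already near the nitrogen. The carbon-hydrogen bond was expected to stretch at the outset, with the new bond to nitrogen expected only as the hydrogen swings across. The whole motion should run in a single stage.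

Now follow the path from the reactant end. Two conventions are needed for that: unless something else is named, an energy here is an electronic energy at B3LYP-D3(BJ)/def2-SVP in the gas phase, and a barrier is counted from the minimum at the reactant end of the path, and the bond orders are of Wiberg's kind, in the IAO basis.

Where does H8 stand near the start of the bond changes, and what has the molecule paid by then? In the calculation, 19% into the stretch of the path in which the bonds change, the electronic energy at B3LYP-D3(BJ)/def2-SVP in the gas phase stands at 68.5 kcal/mol above the minimum at the reactant end of the path; N4-H8 is 1.37 Å long (bond order 0.13), C8-H8 is 1.20 Å long (0.75).

How high is the top? The path passes over a barrier of 82.8 kcal/mol in electronic energy above the minimum at the reactant end of the path at B3LYP-D3(BJ)/def2-SVP in the gas phase. A second functional on the same geometry gives a barrier of 83.1 kcal/mol in electronic energy above the minimum at the reactant end of the path at ωB97M-V/def2-TZVP//B3LYP-D3(BJ)/def2-SVP in the gas phase. On the height, the blind forecast of 68.0 kcal/mol for the barrier in electronic energy above the minimum at the reactant end of the path at B3LYP-D3(BJ)/def2-SVP in the gas phase was 14.8 kcal/mol too low.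

Where along the stretch does that top lie? The transition state lies at 52% of the stretch of the path in which the bonds change. As to its position, the blind forecast that the transition state would be late does not hold: judged by how far the bond changes have come, the transition state is central.

Do the two bonds to H8 change one after the other? The midpoints of the two changes are the thing to look at. C8-H8 reaches half of its change at 46% of the stretch of the path in which the bonds change, and N4-H8 reaches half of its change at 52% of that stretch. Turning to the sequence: the blind forecast that C8-H8 would change before N4-H8 along the path has the numbers leaning in its favour: they put C8-H8 ahead, though not by enough on every measure for a firm call.

Does anything interrupt the passage of the hydrogen between the two ends? The forecast that the path would run in one stage holds: the path runs in one stage.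

What remains is to look at H8 on the product side of the top, where its distances to N4 and C8 and the energy can be read once again. Computed there, 86% into the stretch of the path in which the bonds change, the electronic energy at B3LYP-D3(BJ)/def2-SVP in the gas phase stands at 70.9 kcal/mol above the minimum at the reactant end of the path; N4-H8 is 1.06 Å long (bond order 0.75), C8-H8 is 1.53 Å long (0.10).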